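What can be read off the drawings before any calculation? Both reactants, `COC(=O)C[C@@:1]12[CH:9]=[CH:7][C@@H:3](O1)[C:5](C(F)(F)F)=[C:2]2C(F)(F)F` and `FC(F)(F)[C:5]1=[C:2](C(F)(F)F)[C@:1]2(c3ccoc3)[CH:9]=[CH:7][C@H:3]1O2`, are the same oxygen-bridged bicycle. Each carries a trifluoromethyl group on C2 and another on C5, and these two carbons are joined by a double bond. C1 and C3 are the bridgeheads, both bonded to the ring oxygen, and C7 and C9 carry the other double bond. The bonds C1-C2 and C3-C5 break; C5-C2 rises to the triple bond of the alkyne, while C1-C9 and C7-C3 gain double-bond character and C9-C7 drops to a single bond in the furan. C3 bears a hydrogen in both members. The one change sits on C1, an atom that loses a bond: there one member has a (methoxycarbonyl)methyl group and the other a 3-furyl ring. In the (methoxycarbonyl)methyl member a methylene stands between C1 and the ester group; in the 3-furyl member a ring carbon is bonded directly to C1.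

What should such a change do? The forecaster reasoned that the methylene would keep the ester out of conjugation with the new furan. It expected that member to act like a plain alkyl-substituted case. The forecaster pictured the 3-furyl ring aligning with the emerging furan as C1-C2 stretched. It reasoned that a product-like transition state would already feel part of the conjugation between the two rings. The forecaster expected the 3-furyl member to have the lower barrier, and it guessed a size for the gap as well.

Unless something else is named, an energy here is an electronic energy at ωB97M-V/def2-TZVP on geometries from B3LYP-D3(BJ)/def2-SVP in the gas phase, and a barrier is counted from the reactant at its lowest located minimum. The blind forecast that the 3-furyl member would have the lower barrier holds: the barrier in electronic energy above the reactant at its lowest located minimum at ωB97M-V/def2-TZVP//B3LYP-D3(BJ)/def2-SVP in the gas phase for the 3-furyl member, 35.7 kcal/mol, is lower than that for the (methoxycarbonyl)methyl member, 38.2 kcal/mol. The size of the gap: the blind forecast of 1.5 kcal/mol for the gap by which the 3-furyl member would lie below the other, both barriers taken in electronic energy above the reactant at its lowest located minimum at ωB97M-V/def2-TZVP//B3LYP-D3(BJ)/def2-SVP in the gas phase, came out 1.0 kcal/mol too small, which counts as a hit. Read from one member to the other, the barrier in electronic energy above the reactant at its lowest located minimum at ωB97M-V/def2-TZVP//B3LYP-D3(BJ)/def2-SVP in the gas phase of the 3-furyl member lies 2.5 kcal/mol below that of the (methoxycarbonyl)methyl member.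

What has to be known next is what each transition state looks like. Bond orders are Wiberg bond orders in the IAO basis and charges are IAO charges, at B3LYP-D3(BJ)/def2-SVP. Has the group on C1 changed how far C1-C2 and C3-C5 have come, or the charge on C1, C3, C5 and C2? The two members are about the same in the mean share of their change in bond order that the two breaking bonds have made, the charge on C1, the charge on C3, the charge on C5 and the charge on C2, all at the transition state. Where on the path do the two saddle points stand? The transition state is late in both members. How evenly do the two breaking bonds change within each member? The synchronicity at the transition state of the 3-furyl member, 0.86, is smaller than that at the transition state of the (methoxycarbonyl)methyl member, 0.95.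

And where does the step end, once the furan and the alkyne have separated? The reaction energy in electronic energy between the separate, relaxed molecules of the two sides at ωB97M-V/def2-TZVP//B3LYP-D3(BJ)/def2-SVP in the gas phase for the 3-furyl member, 23.8 kcal/mol, is lower than that for the (methoxycarbonyl)methyl member, 27.6 kcal/mol. One check remains: how much of the difference in barriers hangs on the method? The barrier in electronic energy above the reactant at its lowest located minimum at B3LYP-D3(BJ)/def2-SVP in the gas phase for the (methoxycarbonyl)methyl member, 32.5 kcal/mol, is higher than that for the 3-furyl member, 28.4 kcal/mol.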